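Where on its path does the saddle point of the step `[F:8][C:1][F:4].CC(=O)OCC(C)(C)[C:7]#[CH:3]>>CC(=O)OCC(C)(C)[C:7]1=[CH:3][C@@:1]1([F:8])[F:4]` lie, and where does that place the step among others of its class?

Two bonds have to be made, C1-C3 and C1-C7, and both of them end on the same carbon, C1. C3-C7 is drawn as a triple bond in the alkyne and as a double bond in the product, and the two carbons stay joined throughout. The starting molecules are the carbene `F[C]F` and the alkyne `C#CC(C)(C)COC(C)=O`, and the product is `CC(=O)OCC(C)(C)C1=CC1(F)F`.

As drawn, from left to right, this step is an addition of a singlet carbene to an alkyne (a cyclopropene forms).

Each reacting atom can now be read off the drawing. C1 is the carbene carbon. Its only substituents are the two fluorine atoms, F8 and F4, and it carries both of them on each side of the arrow. In the product, C1 is the saturated ring carbon, joined to C3 and C7. C3 is the terminal carbon of the alkyne and bears one hydrogen, which it keeps in the product. C7 is the internal carbon of the alkyne and bears the only substituent on that molecule's triple bond. The two alkyne ends therefore differ as drawn: a hydrogen stands on C3 and a carbon group stands on C7.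

That carbon group begins with a quaternary carbon, which bears two methyl groups and a methylene group. The quaternary carbon has no hydrogen of its own, and it separates C7 from the methylene group. The methylene group is bonded to the oxygen of an acetate ester, and this oxygen lies three bonds away from C7. In the product, C3 and C7 are the two doubly bonded ring carbons. The ester group and the two methyl groups are drawn alike on both sides, and the step makes and breaks none of their bonds.

What remains to ask is how far C1-C3 and C1-C7 have come at the saddle point, and how that compares across the class.

At B3LYP-D3(BJ)/def2-SVP in the gas phase: electronic energies, counted from the complex of the two partners; a bond's progress is the share made of its change in Wiberg bond order between the path's two ends. The step has a barrier of 8.9 kcal/mol and a reaction energy of -54.8 kcal/mol. The saddle point in numbers: C1-C3 2.51 Å (bond order 0.35) and C1-C7 1.95 Å (bond order 0.41). On the mean the two forming bonds have come 37% of their way at the saddle point; the 207 steps of its class computed alike show a median of 27%, eight of ten between 20% and 36%: this step lies at the upper edge of that span, within a point of its end. Cut in two at their median reaction energy, -55.8 kcal/mol, these steps part so: the more downhill half has its saddle points at a median of 25%, the other half at 32%: in this class the bonds have come less far at the saddle points of the more downhill steps; this step is of the less downhill half. Three classes, computed alike and ordered by their median reaction energies, each with that median and, behind it, the median of how far the bonds have come at its saddle points: this step's own class, 207 steps: -55.8 kcal/mol, 27%; 49 steps of the kind a 1,3-dipolar cycloaddition of a nitrile oxide to an imine: -33.2 kcal/mol, 24%; 709 steps of the kind an electrocyclic ring opening of a cyclobutenone to a vinylketene: -1.0 kcal/mol, 59%. On a next step of this step's class allow for 9 points to either side of the class's median: eight of ten or more of its steps lie within that; less far the more downhill that next step is.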